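We begin at the chlorine of `Clc1ccc[cH:11][c:5]1-[n:6]1cn[cH:8][c:1]1-[c:3]1[c:2]([F:7])ccc[c:10]1[F:4]`, molecule A. From that chlorine we step onto a benzene ring and move to the neighbouring ring carbon, C5. C5 is bonded to N6 of an imidazole ring, and the next atom around that ring is C1. C1 carries a difluorophenyl ring through C3, and the bond C3-C1 is the moving part we want.

Next to it we draw `CO[C@](c1ccc(Cl)cc1)(c1ccc2n(C)c(=O)[cH:15][c:14](-[c:19]3[c:12]([F:16])ccc[c:17]3[F:13])[c:20]2[cH:18]1)c1cncn1C`, molecule B, and we begin at its methoxy group. The oxygen of that group sits on a tetrahedral carbon that also carries a chlorophenyl ring and a methylimidazole ring. From that carbon we enter the benzene ring of a methylated quinolinone, pass the ring carbon holding H18, and arrive at the fusion carbon C20. C20 is bonded to C14 of the pyridone ring, and C14 holds a difluorophenyl ring through C19. Here the moving part is C14-C19.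

Both moving parts carry the same difluorophenyl ring on the far side of the bond. They part on the near side: in molecule A the partner is an imidazole ring, with C1 between N6 and C8, and in molecule B it is the pyridone ring of a fused system, with C14 between C15 and C20. In each the step is a turn about the bond linking two aromatic rings, through the flat form. We take every value that follows from a single place. The source of geometries and energies is OrbMol v2, a neural network potential.

We work through the left of the board now. Around C3-C1 of molecule A, C10 bears a fluorine, C2 bears a fluorine, C8 bears a hydrogen and N6 bears an aryl ring. Going through the plane brings C2 of molecule A past C8 and C10 past N6. The twist of one ring against the other of molecule A moves from about 60° through 4° at the saddle point to about 55°. Then we read off the contacts. At the transition state, where C2 of molecule A meets C8, F7···H8 is down to 2.10 Å. Where C10 of molecule A passes N6, the nearest approach is F4···C5 at 2.55 Å. The group joined through N6-C5 of molecule A turns as well. We write the energies beside the geometry. Barriers start from the first minimum, in gas-phase electronic energy. The profile gives an 8.4 kcal/mol barrier for molecule A. A single starting conformer stands behind each barrier. The end of molecule A lies at 0.5 kcal/mol against the start, which counts as level. The potential aims to copy ωB97M-V in def2-TZVPD.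

We cross to the right of the board. Around C14-C19 of molecule B, C20 belongs to a fused ring, C15 bears a hydrogen, C17 bears a fluorine and C12 bears a fluorine. At the transition state C20 of molecule B faces C12 and C15 faces C17. The twist about C14-C19 of molecule B moves from about 65° through 15° at the saddle point to about 70°. Where C20 of molecule B passes C12, H18···F16 closes to 1.94 Å at the saddle point. On the edge where C15 of molecule B faces C17, the closest contact at the transition state is H15···F13 at 1.99 Å. At the transition state C14-C19 of molecule B comes to 1.51 Å; it is 1.49 Å in the first minimum and 1.49 Å in the second minimum. This profile gives a barrier of 24.7 kcal/mol for molecule B. The end minus the start of molecule B is 0.6 kcal/mol, too little to call one the lower.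

We set the profiles side by side. The barrier of molecule B is 16.3 kcal/mol higher than that of molecule A. We keep both full drawings in view, with everything attached beyond the moving parts. These are different molecules, so a gap in barrier need not come from the axis alone. We add a last note beside the profiles. A single way over the top was located in each molecule, and more may exist.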